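Let us start at the reactant end, with both partners intact on the board. One of them is `[H]/N=C\[C:3](=O)[C:4](C)(C)O`: an imine carbon joined to the carbonyl carbon C3, and C3 joined in turn to C4, a carbon that carries two methyl groups and a hydroxyl group. The other partner is simply `[H][H]`, the two hydrogens Ha and Hb held by a single bond.

Now we write the products next to them: `[H]/N=C\[CH:3]=O` and `C[CH:4](C)O`. Reading across, C3 has become an aldehyde carbon that carries Hb, and C4 now carries Ha. Four bonds are involved. C4-C3 breaks and Ha-Hb breaks. C3-Hb forms and C4-Ha forms. If we trace the reacting atoms C3, C4, Ha and Hb around, they close a ring of four atoms at the transition state.

What do we want to know? Where do the four atoms stand at the start of the stretch in which the bonds change, and what is the energy there? Where on that stretch does the transition state lie, and how high is it? How do the forming bonds compare with the breaking ones at that point? And does the path run in one piece?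

Two conventions, so that we all read the numbers the same way. For the bonds, by bond order is meant the Wiberg bond order in the IAO basis. For the energies, barriers are counted from the complex of the two partners; unless something else is named they are given in electronic energy, in the gas phase, at B3LYP-D3(BJ)/def2-SVP.

We look at the beginning of the stretch, with an eye on the carbon-carbon distance and on the gap between the hydrogens and their carbons. The calculation gives that 1% into the stretch of the path in which the bonds change, the electronic energy at B3LYP-D3(BJ)/def2-SVP in the gas phase stands at 25.5 kcal/mol above the complex of the two partners; C4-Ha is 2.38 Å long (bond order 0.00), C3-Hb is 2.37 Å long (0.02), Ha-Hb is 0.76 Å long (0.95), C4-C3 is 1.80 Å long (0.78).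

Next we ask for the top. According to the calculation, the transition state comes at 42% of the stretch of the path in which the bonds change, and judged by how far the bond changes have come, the transition state is central. Its height comes out as a 69.7 kcal/mol barrier in electronic energy above the complex of the two partners at B3LYP-D3(BJ)/def2-SVP in the gas phase. Beside it we write the second value, a 74.5 kcal/mol barrier in electronic energy above the complex of the two partners at ωB97M-V/def2-TZVP//B3LYP-D3(BJ)/def2-SVP in the gas phase.

How do the four bonds compare there? We take the hydrogen-hydrogen bond as the reference: at the transition state, C4-Ha is less advanced than Ha-Hb, and at the transition state, C3-Hb is less advanced than Ha-Hb. With the carbon-carbon bond as the reference, at the transition state, C4-Ha is less advanced than C4-C3, and at the transition state, C3-Hb is less advanced than C4-C3. As to the shape of the whole, the path runs in one stage.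

What remains is the product end, where we look at the two carbon-hydrogen bonds and at the distance between the two fragments. The calculation gives that 99% into the stretch of the path in which the bonds change, the electronic energy at B3LYP-D3(BJ)/def2-SVP in the gas phase stands at 9.7 kcal/mol above the complex of the two partners; C4-Ha is 1.09 Å long (bond order 0.79), C3-Hb is 1.14 Å long (0.87), Ha-Hb is 1.83 Å long (0.00), C4-C3 is 2.61 Å long (0.04).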